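A: Start with what the forecaster had in hand: the drawn structures, the list of bonds that change, the level and the medium. It had no number from the calculation. The reactant is `[H]/N=[C:8](\[CH3:7])[NH:6][CH:4]=O`, and it falls apart into `CC=O` and `N=C=N`.

B: Read the bonds off for me.

A: The methyl carbon C7 sits on the amidine carbon C8. C8 carries N6, and N6 carries the formyl carbon C4. C7-C8 breaks, N6-C4 breaks, and C7-C4 forms. The methyl group ends on the formyl carbon, and C8 with N6 leaves in the other fragment.

B: And the reacting atoms?

A: C7, C8, N6 and C4 form a ring of four atoms at the transition state.

B: What did the forecaster make of that ring?

A: The forecaster pictured a shift of a saturated alkyl group across a three-atom unit, joined to a fragmentation. It reasoned that a methyl carbon has no easy orbital pathway for such a move. The forecaster argued that the lone pair on N6 could give the migrating carbon no help, and it thought that the methyl group lacks low-lying orbitals to carry a partly bonded state. The barrier was therefore expected to be very high.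

B: And the place of the saddle point along the way?

A: The forecaster assumed an energy cost for the step, and it concluded that the transition state should look like the products. It expected C7-C8 to be stretched a good deal and C7-C4 to be on its way. The two partial bonds were expected to be close in length, with the breaking one expected to be the slightly longer of the two.

B: Then the geometry. What does the optimised saddle point look like at the new bond?

A: The optimised structure has C7-C4 at 1.92 Å at the transition state, against C7-C4 at 1.50 Å at the product end of the path. The blind forecast of 2.05 Å for C7-C4 at the transition state was 0.13 Å too long, which counts as a hit.

B: The bond that the methyl group gives up?

A: It starts with C7-C8 at 1.51 Å at the reactant end of the path, and the saddle point shows C7-C8 at 2.21 Å at the transition state. On this length, the forecast of 2.15 Å for C7-C8 was 0.06 Å too short, which counts as a hit.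

B: N6-C4 is the third bond of the ring that changes as drawn. Where does it stand?

A: In the calculation there is N6-C4 at 1.37 Å at the reactant end of the path and then N6-C4 at 1.56 Å at the transition state.

B: Lengths are one measure. How far have the bonds changed in bond order?

A: A convention comes in here: bond orders are Wiberg bond orders in the IAO basis and charges are IAO charges, at B3LYP-D3(BJ)/def2-SVP. By that measure C7-C4 has covered 52% of the way to its product bond order at the transition state, and C7-C8 has covered 74% of the way to its product bond order.

B: And N6-C4?

A: N6-C4 has covered 38% of the way to its product bond order. Over the set, on average the three forming and breaking bonds stand at 55% of their change in bond order.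

B: That brings us to the position of the saddle point.

A: The blind forecast that the transition state would be late does not hold: the saddle point is central.

B: What moves in the imaginary mode?

A: The saddle point has a single imaginary frequency of 685i cm-1, and C7-C4 makes up 54% of the stretching of the three forming and breaking bonds in the imaginary mode.

B: Now the height. How are the energies counted?

A: In this way: unless something else is named, an energy here is an electronic energy at ωB97M-V/def2-TZVP on geometries from B3LYP-D3(BJ)/def2-SVP in the gas phase, and a barrier is counted from the minimum at the reactant end of the path.

B: And the climb itself?

A: For this four-atom ring the calculation finds a barrier in electronic energy above the minimum at the reactant end of the path at ωB97M-V/def2-TZVP//B3LYP-D3(BJ)/def2-SVP in the gas phase that comes to 98.0 kcal/mol.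

B: Set against the number put forward beforehand?

A: For the height, the blind forecast of 68.0 kcal/mol for the barrier in electronic energy above the minimum at the reactant end of the path at ωB97M-V/def2-TZVP//B3LYP-D3(BJ)/def2-SVP in the gas phase was 30.0 kcal/mol too low.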